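Question: for the step `[H]/N=[C:2]1\[N:9](C)[C:6]1(O)[O:5]N>>[H]/N=[C:2]([O:5]N)\[C:6](O)=[N:9]\C`, what would one forecast from the structures alone for the transition state and the barrier, and what does the calculation give?

The forecaster thought of a three-membered ring that should open readily. It reasoned that the aminooxy oxygen would shift from one ring carbon to the other while the ring opens. The forecaster argued that the lone pair of the ring nitrogen should help the oxygen leave its carbon, and that this help should keep the cost of the shift down. It reasoned that the migrating oxygen would stay partly bonded in a bridged arrangement, so the barrier was expected to be moderate. The forecaster pictured the oxygen roughly evenly placed between the two carbons, with the new bond expected to be about as long as the stretched old one. The ring bond between carbon and nitrogen should, in the forecaster's view, be substantially broken at the saddle point, since opening the ring was thought to be cheap. The forecaster concluded that the transition state would be central.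

Now the structures themselves. The reactant is `[H]/N=[C:2]1\[N:9](C)[C:6]1(O)[O:5]N`. In it C2, N9 and C6 make a ring of three atoms. C2 carries an exocyclic imino group, N9 carries a methyl group, and C6 carries a hydroxyl group and, through O5, the aminooxy group. The product is `[H]/N=[C:2]([O:5]N)\[C:6](O)=[N:9]\C`, an open chain. Setting the two drawings side by side, C2-N9 breaks, C6-O5 breaks and C2-O5 forms, while C6-N9 rises to a double bond. The four reacting atoms C2, N9, C6 and O5 form a ring of four atoms at the transition state.

How long are the changing bonds there? The geometry of the saddle point shows 2.20 Å for C2-N9 and 1.70 Å for C6-O5 and 2.19 Å for C2-O5 at the transition state. On the two bonds to the oxygen: C6-O5 at the transition state, 1.70 Å, is shorter than C2-O5, 2.19 Å. The oxygen thus sits nearer to C6, and is less evenly placed between the two carbons than the forecaster pictured.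

How far has each bond changed? A word on the measure: bond orders are Wiberg bond orders in the IAO basis and charges are IAO charges, at B3LYP-D3(BJ)/def2-SVP on the data set's geometries. The calculation gives C2-N9 with a bond order of 0.16 at the transition state and C2-O5 with a bond order of 0.16. It also gives C6-O5 with a bond order of 0.52 and C6-N9 with a bond order of 1.44. As shares of the change: C2-N9 has made 87% of its change in bond order, C6-O5 has made 46% of its change in bond order, and C2-O5 has made 13% of its change in bond order. For the average: the three forming and breaking bonds have made 49% of their change in bond order on average. The charges on the four reacting atoms are 0.37 e on C2, -0.41 e on O5 and 0.40 e on C6, and beside them -0.46 e on N9.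

How high is the barrier? On the convention: what follows is electronic energy at B3LYP-D3/TZVP in the gas phase wherever nothing else is named, with each barrier counted from the reactant as the data set optimised it on its own. The RGD1 data set gives the energies, at B3LYP-D3/TZVP; ours, on the set's geometries, are the bond orders and charges, at B3LYP-D3(BJ)/def2-SVP; the set assigned the saddle point to this reaction with a trained classifier, and it reports no path followed from it at a DFT level. The data set lists this step in the opposite direction: the side told here as the reactant is the one that it lists as the product, and the barrier told here is counted from the data set's own energies of the saddle point and of that side. The calculation gives a barrier of 44.9 kcal/mol in electronic energy at B3LYP-D3/TZVP in the gas phase (above the reactant as the data set optimised it on its own). Between the two sides it gives a reaction energy of -39.8 kcal/mol in electronic energy at B3LYP-D3/TZVP in the gas phase (between the molecules of the two sides, each as the data set optimised it on its own). For the way back it gives a reverse barrier of 84.7 kcal/mol in electronic energy at B3LYP-D3/TZVP in the gas phase (above the product as the data set optimised it on its own).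

The verdicts, item by item. On the place of the saddle point: the blind forecast that the transition state would be central holds: the saddle point is central. On the ring bond: the blind forecast of 2.05 Å for C2-N9 at the transition state came out 0.15 Å too short, which counts as a hit. On the new bond to oxygen: the forecast of 1.95 Å for C2-O5 came out 0.24 Å too short. On the barrier: the blind forecast of 28.0 kcal/mol for the barrier in electronic energy at B3LYP-D3/TZVP in the gas phase (above the reactant as the data set optimised it on its own) came out 16.9 kcal/mol too low.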